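`COC[C@H:9](C)[C:4](=O)[N:8]=[N+:2]=[N-:3]>>COC[C@H:9](C)[N:8]=[C:4]=O.[N:2]#[N:3]`

`C[C@@H:9](Oc1ccccc1)[C:4](=O)[N:8]=[N+:2]=[N-:3]>>C[C@@H:9](Oc1ccccc1)[N:8]=[C:4]=O.[N:2]#[N:3]`

As drawn, from left to right, either reaction is a Curtius rearrangement.

The methoxymethyl member and the phenoxy member share one reacting core. Each starts from an acyl azide: the carbonyl carbon C4 is bonded to C9, to a carbonyl oxygen and to N8, the inner nitrogen of the azide chain N8, N2, N3, in which N2 carries the positive formal charge and N3 the negative one. C9 is a stereocentre that bears a hydrogen and a methyl group in both members. In each reaction the C9-N8 bond forms, while the C9-C4 and N8-N2 bonds break. C4-N8 rises to a double bond, and N2-N3 becomes a triple bond. The one group that is changed stands on C9, the atom that gains a bond to N8 and loses its bond to C4, so it sits directly on a reacting atom. In the methoxymethyl member this group is a methylene carbon carrying a methoxy oxygen, which places the ether oxygen one carbon away from C9. In the phenoxy member it is an oxygen bonded directly to C9 and to a benzene ring. The products of each reaction are dinitrogen, from N2 and N3, and an isocyanate in which C9 is bonded to N8, N8 is double-bonded to C4, and C4 is double-bonded to oxygen.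

No lower barrier is named where the two lie within 1.0 kcal/mol; both members' barriers are counted from the reactant at its lowest located minimum; the kind of energy and the medium stay the same throughout: electronic energy, in the gas phase; the geometries come from B3LYP-D3(BJ)/def2-SVP for both levels. At B3LYP/def2-SVP the calculation gives 36.7 kcal/mol for the methoxymethyl member and 34.2 kcal/mol for the phenoxy member: the two lie 2.5 kcal/mol apart, and the phenoxy member has the lower barrier. The barriers at B3LYP-D3(BJ)/def2-SVP are 35.7 kcal/mol for the methoxymethyl member and 35.0 kcal/mol for the phenoxy member, a gap of 0.7 kcal/mol: too close to call. The barriers move by -1.0 kcal/mol for the methoxymethyl member and by +0.8 kcal/mol for the phenoxy member between B3LYP/def2-SVP and B3LYP-D3(BJ)/def2-SVP; the gap between the two, counted as the phenoxy member's barrier less the methoxymethyl member's, changes from -2.5 kcal/mol to -0.7 kcal/mol, by 1.8 kcal/mol. Taking the counted pairs of the class together, 238 pairs of 183 reactions, 0.4 kcal/mol is the median size of a barrier's move and 0.2 kcal/mol that of a gap's; eight of ten gaps move by 1.0 kcal/mol or less; the order that is called at B3LYP/def2-SVP, in 111 pairs, stands at B3LYP-D3(BJ)/def2-SVP in 90, is turned round in none and is too close to call in 21; this pair is one of those counted. If a further pair of this class is in question, the gap at B3LYP/def2-SVP carries over to B3LYP-D3(BJ)/def2-SVP as it is, within 1.0 kcal/mol in eight cases of ten; against a gap's 0.2 kcal/mol, a barrier's own median move is 0.4 kcal/mol: twice as much or more; how true either level is lies outside these numbers. With 1.8 kcal/mol, the move of this pair's gap lies beyond the allowance of 1.0 kcal/mol; the order of the two is called at B3LYP/def2-SVP and too close to call at B3LYP-D3(BJ)/def2-SVP.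

How often such an estimate holds was counted on some computed cases of the class; for further cases it may hold less often.

B3LYP-D3(BJ)/def2-SVP puts the barriers too high: on the same geometries ωB97M-V/def2-TZVP gives 27.9 kcal/mol for the methoxymethyl member and 29.0 kcal/mol for the phenoxy member. By those values the methoxymethyl member has the lower barrier.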